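State how high the barrier of `FC(F)(F)/[CH:4]=[CH:6]/[CH:1]=[CH2:7].O=C1C=C(Br)C(=O)[CH:5]=[CH:2]1>>O=C1C=C(Br)C(=O)[C@H:5]2[C@H:4](C(F)(F)F)[CH:6]=[CH:1][CH2:7][C@@H:2]12` is and what the quoted number depends on.

C4 carries the trifluoromethyl group and C7 is a methylene end. C2 and C5 are ring carbons, each bonded to a carbonyl carbon, and the bromine sits on the other ring double bond. C7-C2 and C4-C5 form, C1-C6 rises to a double bond, and C7-C1, C6-C4 and C2-C5 each drop to a single bond. At the transition state the reacting atoms form a ring of six atoms, in the exo shape. The step drawn here, read from left to right, is a Diels-Alder reaction.

From the structures alone the forecaster reasoned that both partners were electron-poor. It expected the trifluoromethyl group to deactivate the diene relative to a plain butadiene, and it thought this would raise the barrier. The forecaster reasoned that two pi bonds would be traded for two sigma bonds. The forecaster concluded that two electron-poor partners would leave the product less stabilized than in an activated case.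

Barriers are counted from the separated molecules; unless something else is named they are given in electronic energy, in the gas phase, at ωB97M-V/def2-TZVP//B3LYP-D3(BJ)/def2-SVP. The calculation puts this step at a barrier of 19.5 kcal/mol in electronic energy above the separated molecules at ωB97M-V/def2-TZVP//B3LYP-D3(BJ)/def2-SVP in the gas phase. The blind forecast of 22.0 kcal/mol for the barrier in electronic energy above the separated molecules at ωB97M-V/def2-TZVP//B3LYP-D3(BJ)/def2-SVP in the gas phase lies 2.5 kcal/mol over the calculated value.

The answer now depends on the kind of energy quoted. Zero-point energy brings a barrier of 20.9 kcal/mol in electronic energy with zero-point energy above the separated molecules at ωB97M-V/def2-TZVP//B3LYP-D3(BJ)/def2-SVP in the gas phase. Next comes a barrier of 20.2 kcal/mol in enthalpy above the separated molecules at ωB97M-V/def2-TZVP//B3LYP-D3(BJ)/def2-SVP in the gas phase. The harmonic treatment yields a barrier of 34.7 kcal/mol in free energy (harmonic, 1 atm) above the separated molecules at ωB97M-V/def2-TZVP//B3LYP-D3(BJ)/def2-SVP in the gas phase.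

The treatment of low modes after Grimme places each vibration's entropy between that of a harmonic oscillator and that of a free rotor, the softer the vibration the closer to the rotor, while zero-point energy and enthalpy stay harmonic. That treatment yields a barrier of 35.8 kcal/mol in free energy (low modes after Grimme, 1 atm) above the separated molecules at ωB97M-V/def2-TZVP//B3LYP-D3(BJ)/def2-SVP in the gas phase. The other standard state gives a barrier of 33.9 kcal/mol in free energy (low modes after Grimme, 1 M) above the separated molecules at ωB97M-V/def2-TZVP//B3LYP-D3(BJ)/def2-SVP in the gas phase, and its harmonic counterpart is a barrier of 32.8 kcal/mol in free energy (harmonic, 1 M) above the separated molecules at ωB97M-V/def2-TZVP//B3LYP-D3(BJ)/def2-SVP in the gas phase.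

The method can also be varied while the geometries stay fixed. Keeping the structures of the saddle point and of the minima on both sides as B3LYP-D3(BJ)/def2-SVP gave them, the barrier in electronic energy above the separated molecules in the gas phase is 11.9 kcal/mol at B3LYP-D3(BJ)/def2-SVP, 17.0 kcal/mol at B3LYP-D3(BJ)/def2-TZVP, 19.0 kcal/mol at M06-2X/def2-TZVP, 14.2 kcal/mol at PBE0-D3(BJ)/def2-TZVP and 19.5 kcal/mol at ωB97M-V/def2-TZVP. Taken one at a time, set against B3LYP-D3(BJ)/def2-SVP, B3LYP-D3(BJ)/def2-TZVP//B3LYP-D3(BJ)/def2-SVP raises the barrier, counted from the separated molecules, by 5.1 kcal/mol, both in electronic energy in the gas phase. Likewise, set against B3LYP-D3(BJ)/def2-SVP, M06-2X/def2-TZVP//B3LYP-D3(BJ)/def2-SVP raises the barrier, counted from the separated molecules, by 7.1 kcal/mol, both in electronic energy in the gas phase. On the same footing, set against B3LYP-D3(BJ)/def2-SVP, PBE0-D3(BJ)/def2-TZVP//B3LYP-D3(BJ)/def2-SVP raises the barrier, counted from the separated molecules, by 2.3 kcal/mol, both in electronic energy in the gas phase.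

A continuum around the molecules is the last variation. Going from the gas phase to a conductor-like polarizable continuum model of acetonitrile at B3LYP-D3(BJ)/def2-SVP, in electronic energy, lowers the barrier, counted from the separated molecules, by 1.4 kcal/mol, and likewise going from the gas phase to the SMD (solvation model based on density) continuum model of acetonitrile at B3LYP-D3(BJ)/def2-SVP, in electronic energy, lowers the barrier, counted from the separated molecules, by 1.4 kcal/mol. Going from the gas phase to a conductor-like polarizable continuum model of toluene at B3LYP-D3(BJ)/def2-SVP, in electronic energy, moves the barrier, counted from the separated molecules, by 0.7 kcal/mol, which counts as about the same, while going from the gas phase to the SMD (solvation model based on density) continuum model of toluene at B3LYP-D3(BJ)/def2-SVP, in electronic energy, moves the barrier, counted from the separated molecules, by 0.5 kcal/mol, which counts as about the same.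

Past the saddle point the step leads to the product. The step has a reaction energy in electronic energy between the minima at the two ends of the path at ωB97M-V/def2-TZVP//B3LYP-D3(BJ)/def2-SVP in the gas phase that comes to -41.4 kcal/mol. The geometry's own method gives a reaction energy in electronic energy between the minima at the two ends of the path at B3LYP-D3(BJ)/def2-SVP in the gas phase that comes to -37.5 kcal/mol. The step also has a reaction energy in electronic energy between the separate, relaxed molecules of the two sides at ωB97M-V/def2-TZVP//B3LYP-D3(BJ)/def2-SVP in the gas phase that comes to -45.9 kcal/mol. The blind forecast of -27.0 kcal/mol for the reaction energy in electronic energy between the separate, relaxed molecules of the two sides at ωB97M-V/def2-TZVP//B3LYP-D3(BJ)/def2-SVP in the gas phase lies 18.9 kcal/mol over the calculated value.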